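Which bonds have to be made and broken in `CCOC(=O)N1C[C:8](=[O+:4][O-:2])C1.C[SH:3]>>CCOC(=O)N1C[C:8]([O:4][OH:2])([S:3]C)C1`, and what stands on each side of the step? As drawn, from left to right, this step is an addition of the S-H bond of a single thiol molecule across a carbonyl oxide, computed in the gas phase. C8-S3 and O2-H3 have to be made, and S3-H3 has to be broken. The left side holds two molecules. One is the carbonyl oxide, built on a four-membered ring of one nitrogen and three carbons, and that nitrogen carries an ethoxycarbonyl group. The ring carbon C8 stands opposite the nitrogen, between two methylene carbons, and is double-bonded to O4. O4 bears a formal positive charge and is bonded to the terminal oxygen O2, which bears a formal negative charge. The other molecule is methanethiol, in which S3 bears a methyl group and H3. The right side holds one molecule with no formal charges on its oxygens. H3 passes from S3 to O2, and C8-O4 drops to a single bond. C8 has three neighbours on the left side and four on the right, where it bears a methylthio group through S3 and a hydroperoxy group through O4. O2 is the oxygen of that group that carries the former H3. Electronic energies in the gas phase are used throughout; the two levels differ in how the energy is computed, not in the structures: the geometries are those of B3LYP-D3(BJ)/def2-SVP; a reaction energy is the difference between the separate, relaxed molecules of the two sides. This step's reaction energy reads -55.4 kcal/mol at M06-2X/def2-TZVP and -54.2 kcal/mol at ωB97M-V/def2-TZVP: the reaction energy shifts by +1.2 kcal/mol. Among the 92 steps counted for this class, the median shift is +0.9 kcal/mol and eight of ten fall between +0.7 kcal/mol and +1.2 kcal/mol; this step, one of those counted, lies at the upper end of that span. For a further step in this class, its reaction energy at M06-2X/def2-TZVP plus 0.9 kcal/mol stands for the one at ωB97M-V/def2-TZVP, usually to within 0.3 kcal/mol, that span's farthest reach from its median; what the margin covers is the shift's spread among the counted steps, not the error of either level. On this step: -55.4 kcal/mol plus 0.9 kcal/mol gives -54.5 kcal/mol; at ωB97M-V/def2-TZVP the calculation gives -54.2 kcal/mol; the difference, 0.3 kcal/mol, is inside the margin; if the 0.9 kcal/mol is left out, the gap comes to 1.2 kcal/mol.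

How often such an estimate holds was counted on some computed cases of the class; for further cases it may hold less often.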